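Start from the drawing, `C[C:8](C)=[N:4][C:3](N)(O)[NH2:1]>>C[C:8](C)(/[N:4]=[C:3](/N)O)[NH2:1]`: two methyl groups sit on C8, and on C3 sit two amino groups, one of them N1, plus a hydroxyl group. The steps of one class all share one pattern of changing bonds between the same elements; in this step a carbon-nitrogen bond forms, a carbon-nitrogen bond breaks, a carbon-nitrogen single bond becomes a double bond and a carbon-nitrogen double bond becomes a single bond; the members are steps that start from one molecule, taken from a public data set and computed anew. The class takes in which changing bonds share an atom and leaves out all else in a structure; in size the members go up to 10 non-hydrogen atoms. Reactant and product are isomers, neutral as drawn, with one molecule on each side. The reactant's one double bond is C8-N4, and N4 links C8 to C3, which has four single bonds. Of the four reacting atoms, N1 alone bears hydrogen, two of them. The group that shifts is N1, across N4 from one carbon to the other. C8-N1 forms and C3-N1 breaks in the same step. C8-N4 drops to a single bond, and C3-N4 rises to a double bond. At the saddle point the reacting atoms N1, C3, N4 and C8 form a ring of four atoms. In the product C8 is a saturated carbon carrying N1 as an amino group, and C3 carries one amino group and the hydroxyl group on a carbon double-bonded to N4. Barriers from the minimum at the reactant end of the path, in electronic energy, in the gas phase, on geometries optimised at B3LYP-D3(BJ)/def2-SVP. The barrier of this step: 47.6 kcal/mol at B3LYP/def2-SVP; 47.0 kcal/mol at B3LYP-D3(BJ)/def2-SVP; the move, -0.6 kcal/mol. Its class, 116 steps computed alike, has a median of -0.7 kcal/mol for that change, with eight of ten from -2.3 kcal/mol to 0.0 kcal/mol: this step lies inside that span. A median move of -0.7 kcal/mol is less than the scatter around it: the allowance counts for more than the median; what carries over to a next step computed alike is the barrier at B3LYP/def2-SVP plus the class's median, with an allowance of 1.6 kcal/mol, as an estimate of the barrier at B3LYP-D3(BJ)/def2-SVP: in the class itself that held for eight of ten or more of the steps. If nothing is added, this step's barrier at B3LYP/def2-SVP is 0.6 kcal/mol off the one at B3LYP-D3(BJ)/def2-SVP; adding the median gives 46.9 kcal/mol and leaves 0.1 kcal/mol: within the allowance. This step is itself among the 116 steps counted.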